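When I look at this rearrangement, which atoms should I watch, and what happens between them?

Start with the groups on the benzene ring as drawn: `COCc1cccc[c:2]1[N+:8]#[C-:6]>>COCc1cccc[c:2]1[C:6]#[N:8]`. As drawn, from left to right, this step is a rearrangement of an isocyanide to a nitrile.

Read the reactant on the left. It has a six-membered carbon ring with two neighbouring substituents. On ring carbon C2 stands the isocyano group, joined through its nitrogen, N8. On the ring carbon next to C2 stands a methoxymethyl group: a methylene carbon bonded to the ring and to an ether oxygen, which carries a methyl group. The remaining four ring carbons each bear a hydrogen atom.

Now look closely at the isocyano group. N8 is bonded to two atoms, C2 and C6, and carries a formal positive charge. C6 is a terminal atom: its sole neighbour is N8, joined by a triple bond, and it carries a formal negative charge. The three atoms to watch are C2, N8 and C6.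

Two bonds change, and both involve C2. C2-N8 breaks, and C2-C6 forms. The triple bond between the two atoms of the group stands in both structures as drawn. Reactant and product hold the same atoms, so one molecule gives one molecule, with no partner involved. In the product, C2 bears C6 in place of N8: the new cyano group is joined to the ring through its carbon, N8 is the terminal atom, and neither atom carries a formal charge. The methoxymethyl group stands on the ring carbon next to C2 in both structures.

B3LYP-D3(BJ)/def2-SVP, gas phase, for energies, geometries and harmonic frequencies alike; in this class one molecule passes through the saddle point, and both barriers count from the reactant at its lowest located minimum. Added here is the change in zero-point energy, the energy that a molecule's vibrations keep even at absolute zero. In electronic energy 40.9 kcal/mol, with zero-point energy 39.3 kcal/mol: this reaction's correction comes to -1.6 kcal/mol. In the 192 reactions counted for this class the median correction is -1.6 kcal/mol, four in five from -1.8 kcal/mol to -1.6 kcal/mol. What to try on a further reaction of the class: take off 1.6 kcal/mol, allow a margin of 0.2 kcal/mol; at least four cases in five stayed inside that. For this reaction the median correction gives 39.3 kcal/mol, the computed barrier 39.3 kcal/mol: a gap of 0.0 kcal/mol, inside the margin.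

How often such an estimate holds was counted on some computed cases of the class; for further cases it may hold less often.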